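`Br[C:1]#[N+:4][O-:9].COC(=O)[C:2]#[C:3]C(C)(C)C`

Bromine sits on C1 of one partner, and on the other partner an ester group sits on C2 and a tert-butyl group on C3, in the step `Br[C:1]#[N+:4][O-:9].COC(=O)[C:2]#[C:3]C(C)(C)C>>COC(=O)[c:2]1[o:9][n:4][c:1](Br)[c:3]1C(C)(C)C`. As drawn, from left to right, this step is a 1,3-dipolar cycloaddition of a nitrile oxide to an alkyne. The left side holds two separate molecules. The nitrile oxide `[O-:9][N+:4]#[C:1]Br` has the reacting chain C1, N4, O9, with a triple bond C1-N4, a formal positive charge on N4 and a formal negative charge on O9. The alkyne `COC(=O)[C:2]#[C:3]C(C)(C)C` is a methyl ester whose triple bond joins C2 and C3. The right side holds one molecule, the isoxazole `COC(=O)[c:2]1[o:9][n:4][c:1](Br)[c:3]1C(C)(C)C`, whose ring has five atoms: O9, N4, C1, C3 and C2. Two bonds form, C1-C3 and O9-C2, and each joins one end of the nitrile oxide chain to one alkyne carbon. The pairing is definite as drawn: O9 bonds to the carbon bearing the ester group, and C1 bonds to the carbon bearing the tert-butyl group. C1-N4 and C3-C2, drawn triple on the left, stand as ring bonds on the right, each pair of atoms still joined. The formal charges of N4 and O9 are absent from the product side. Everything here is at B3LYP-D3(BJ)/def2-SVP in the gas phase, the geometries and harmonic frequencies too; both reaction energies are taken between the separate, relaxed molecules of the two sides, the reactant side's energy being taken off the product side's; throughout this class two molecules become one. For this step the calculation gives a reaction energy of -83.2 kcal/mol in electronic energy and of -78.9 kcal/mol with zero-point energy: its correction is +4.3 kcal/mol. Joining two molecules into one turns part of their free motion into vibrations; each vibration holds zero-point energy even at absolute zero, and the product side carries more of that energy. For the 22,029 computed steps of whatever class in which two molecules become one, the largest with 28 non-hydrogen atoms, the middle one of the corrections is +4.5 kcal/mol; four in five stay between +3.4 kcal/mol and +5.6 kcal/mol; for a similar step of a class not counted here: add 4.5 kcal/mol to its electronic reaction energy; margin 1.1 kcal/mol. That count is mostly of cycloadditions, though, and a whole class of any kind can lie outside its margin. Within the class, over 231 counted steps, the correction has its median at +4.7 kcal/mol; +3.9 kcal/mol to +5.1 kcal/mol holds four of five; this step lies inside that range. On a further step of the class the estimate of the reaction energy with zero-point energy is its electronic reaction energy plus 4.7 kcal/mol, give or take 0.8 kcal/mol, that range's farthest reach from its median; the margins told here describe the correction's spread, not the reaction energy's accuracy. Worked on this step, the rule by the count of molecules gives -78.7 kcal/mol; computed: -78.9 kcal/mol; 0.2 kcal/mol apart, inside the count's margin of 1.1 kcal/mol. The class's rule, worked likewise: -83.2 kcal/mol plus 4.7 kcal/mol gives -78.5 kcal/mol, 0.4 kcal/mol from the computed -78.9 kcal/mol, inside the class's margin of 0.8 kcal/mol; the nearer estimate is the coarser one.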